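The drawn reaction `O=[N+]([O-])/[CH:4]=[CH:2]/[CH:5]=[CH2:1].C[C:7](C)=[CH:6]C(=O)C(F)(F)F>>C[C:7]1(C)[C@@H:4]([N+](=O)[O-])[CH:2]=[CH:5][CH2:1][C@H:6]1C(=O)C(F)(F)F` carries substituents on three of the four carbons that take new bonds. A nitro group is attached to C4 at one end of a four-carbon chain, and the other end, C1, is a bare methylene. In the second molecule C7 carries two methyl groups, and its neighbour C6 carries a trifluoroacetyl group. Two bonds form, C1-C6 and C4-C7, so a ring of six carbons closes. C1-C5, C2-C4 and C6-C7 drop to single bonds, while C5-C2 rises to a double bond. C7 ends with four carbon neighbours, one of them the nitro-bearing C4.

The step drawn here, read from left to right, is a Diels-Alder reaction.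

The saddle point in question is endo with respect to the trifluoroacetyl group, and its reacting atoms form a ring of six.

The forecaster reasoned that the nitro group and the trifluoroacetyl group would each pull electron density out of their own molecule. It thought that neither molecule could then play the nucleophile well and that the frontier orbital interaction would be weak. The forecaster argued that building a quaternary centre beside the nitro-bearing carbon would be costly at the transition state. It concluded that both factors would push the barrier up. The forecaster expected the step to release energy since two pi bonds would give way to two sigma bonds. It judged that the new quaternary centre and the lost conjugation would reduce that release.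

Numbers need a convention. The setting, unless another is named: electronic energy, ωB97M-V/def2-TZVP//B3LYP-D3(BJ)/def2-SVP, the gas phase, with a barrier measured from the separated molecules. The calculation arrives at a 19.6 kcal/mol barrier at ωB97M-V/def2-TZVP//B3LYP-D3(BJ)/def2-SVP in the gas phase, in electronic energy, above the separated molecules. As for that height, the blind forecast of 31.0 kcal/mol for the barrier in electronic energy above the separated molecules at ωB97M-V/def2-TZVP//B3LYP-D3(BJ)/def2-SVP in the gas phase turned out 11.4 kcal/mol too high.

Any barrier hangs on its zero. A second zero is available, and from it the calculation reports a 25.6 kcal/mol barrier at ωB97M-V/def2-TZVP//B3LYP-D3(BJ)/def2-SVP in the gas phase, in electronic energy, above the complex of the two partners. On the spacing of the two zeros, counted from the complex of the two partners the barrier in electronic energy at B3LYP-D3(BJ)/def2-SVP in the gas phase is 9.9 kcal/mol higher than counted from the separated molecules. The depth of the complex is no sharp number here: in a double-zeta basis close partners borrow each other's basis functions, and that lowers both the complex and the transition state by a few kcal/mol against the separated molecules.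

The structures can stay fixed while the level of theory is varied. Level after level on the same structures (the saddle point and the minima on both sides, from B3LYP-D3(BJ)/def2-SVP), the barrier in electronic energy above the separated molecules in the gas phase reads 11.4 kcal/mol at B3LYP-D3(BJ)/def2-SVP, 17.9 kcal/mol at B3LYP-D3(BJ)/def2-TZVP, 15.8 kcal/mol at ωB97X-D/def2-SVP, 21.7 kcal/mol at ωB97X-D/def2-TZVP and 19.6 kcal/mol at ωB97M-V/def2-TZVP. One comparison changes the basis set: set against B3LYP-D3(BJ)/def2-SVP, B3LYP-D3(BJ)/def2-TZVP//B3LYP-D3(BJ)/def2-SVP raises the barrier, counted from the separated molecules, by 6.5 kcal/mol; both barriers are in electronic energy in the gas phase. Another changes the functional: set against B3LYP-D3(BJ)/def2-SVP, ωB97X-D/def2-SVP//B3LYP-D3(BJ)/def2-SVP raises the barrier, counted from the separated molecules, by 4.4 kcal/mol; both barriers are in electronic energy in the gas phase. A third changes both: set against B3LYP-D3(BJ)/def2-SVP, ωB97X-D/def2-TZVP//B3LYP-D3(BJ)/def2-SVP raises the barrier, counted from the separated molecules, by 10.3 kcal/mol; both barriers are in electronic energy in the gas phase.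

Solvent comes last, applied through continuum models. For one model of the first solvent, going from the gas phase to a conductor-like polarizable continuum model of toluene at B3LYP-D3(BJ)/def2-SVP, in electronic energy, moves the barrier, counted from the separated molecules, by 0.6 kcal/mol: the two values count as about the same. Next, going from the gas phase to the SMD (solvation model based on density) continuum model of toluene at B3LYP-D3(BJ)/def2-SVP, in electronic energy, raises the barrier, counted from the separated molecules, by 1.7 kcal/mol. Then, for a second solvent, going from the gas phase to the SMD (solvation model based on density) continuum model of acetonitrile at B3LYP-D3(BJ)/def2-SVP, in electronic energy, moves the barrier, counted from the separated molecules, by 0.9 kcal/mol: the two values count as about the same.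

There remains the question of where the step leads. The path ends with a reaction energy of -27.9 kcal/mol at ωB97M-V/def2-TZVP//B3LYP-D3(BJ)/def2-SVP in the gas phase, in electronic energy, between the minima at the two ends of the path. The same two minima have a reaction energy of -21.5 kcal/mol at B3LYP-D3(BJ)/def2-SVP in the gas phase, in electronic energy, between the minima at the two ends of the path. The separate molecules have a reaction energy of -40.5 kcal/mol at ωB97M-V/def2-TZVP//B3LYP-D3(BJ)/def2-SVP in the gas phase, in electronic energy, between the separate, relaxed molecules of the two sides. The blind forecast of -21.0 kcal/mol for the reaction energy in electronic energy between the separate, relaxed molecules of the two sides at ωB97M-V/def2-TZVP//B3LYP-D3(BJ)/def2-SVP in the gas phase turned out 19.5 kcal/mol too high.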